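`CC[C@@:1]12O[C@@H:5]([CH:7]=[CH:6]1)[C:2](C(F)(F)F)=[C:8]2C(F)(F)F`

Start with the groups on the atoms that matter. C1 is a bridgehead carbon with an ethyl group on it, and it is bonded to the ring oxygen, to C6 and to C8. C5, the other bridgehead, has a hydrogen where C1 has the ethyl group, and it is bonded to the same oxygen, to C7 and to C2. C2 and C8 share a double bond, and each of them holds a trifluoromethyl group. C6 and C7 share the second double bond, with a hydrogen on each.

The step as drawn is `CC[C@@:1]12O[C@@H:5]([CH:7]=[CH:6]1)[C:2](C(F)(F)F)=[C:8]2C(F)(F)F>>CC[c:1]1o[cH:5][cH:7][cH:6]1.FC(F)(F)[C:2]#[C:8]C(F)(F)F`. The step drawn here, read from left to right, is a retro-Diels-Alder loss of an alkyne from a 7-oxanorbornadiene to a furan. Two bonds break, C1-C8 and C5-C2. The furan that comes away keeps the ethyl group on C1, and C2 and C8 leave as the alkyne with both trifluoromethyl groups.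

The forecaster reasoned that no charge would separate and that the step would run in one continuous stage. The forecaster argued that the barrier would be real, because two bonds would have to stretch before the furan ring could pay anything back. The forecaster expected C1-C8 to lengthen ahead of C5-C2. It reasoned that quaternary C1 would carry any partial radical or cationic character better than C5. The forecaster pictured the transition state as central and neither reactant-like nor product-like.

Now the calculation. Unless something else is named, an energy here is an electronic energy at B3LYP-D3(BJ)/def2-SVP in the gas phase, and a barrier is counted from the minimum at the reactant end of the path. The bond orders are of Wiberg's kind, in the IAO basis. The two bonds to watch are C1-C8 and C5-C2, and at 2% of the stretch of the path in which the bonds change the electronic energy at B3LYP-D3(BJ)/def2-SVP in the gas phase is 9.5 kcal/mol above the minimum at the reactant end of the path, with C1-C8 at 1.70 Å (bond order 0.86), C5-C2 at 1.59 Å (0.91).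

Do C1-C8 and C5-C2 go one after the other? C1-C8 is half changed at 35% of the stretch of the path in which the bonds change, and C5-C2 is half changed at 40% of that stretch. The blind forecast that C1-C8 would change before C5-C2 along the path stays open: the calculation does not settle it.

Where does the transition state lie? The transition state comes at 46% of the stretch of the path in which the bonds change. The blind forecast that the transition state would be central does not hold: the two breaking bonds have made 63% of their change in bond order at the transition state, on average: by that measure (under 40% early, over 60% late) it is late; where it lies on the way, in per cent of the stretch, is another measure.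

How high is the climb? A second calculation on these geometries gives a barrier of 38.0 kcal/mol in electronic energy above the minimum at the reactant end of the path at ωB97M-V/def2-TZVP//B3LYP-D3(BJ)/def2-SVP in the gas phase. The path itself has a barrier of 32.0 kcal/mol in electronic energy above the minimum at the reactant end of the path at B3LYP-D3(BJ)/def2-SVP in the gas phase. The blind forecast of 31.0 kcal/mol for the barrier in electronic energy above the minimum at the reactant end of the path at B3LYP-D3(BJ)/def2-SVP in the gas phase lies 1.0 kcal/mol under the calculated value and counts as a hit.

On the form of the path, the blind forecast that the path would run in one stage holds: the path has a single stage.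

Back to C1-C8 and C5-C2: at 75% of the stretch of the path in which the bonds change the electronic energy at B3LYP-D3(BJ)/def2-SVP in the gas phase is 27.1 kcal/mol above the minimum at the reactant end of the path, with C1-C8 at 2.57 Å (bond order 0.10), C5-C2 at 2.51 Å (0.11). At 75% of that stretch the path is not yet at its end: the energy there lies 9.6 kcal/mol above the minimum at the product end of the path. The step has a reaction energy of 17.5 kcal/mol in electronic energy between the minima at the two ends of the path at B3LYP-D3(BJ)/def2-SVP in the gas phase.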